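The bench drawing is `C1([C@@H](C([C:9]#[CH:5])=C(NC=1C)SCC(c1ccccc1)=O)c1cccs1)C(=O)C.[N+:6](=[N-:3])=[N:8]Cc1ccc(cc1)F>>c1c(cccc1)C(CSC1NC(C)=C(C(=O)C)[C@H](c2sccc2)C=1[c:9]1[n:3][n:6][n:8]([cH:5]1)Cc1ccc(F)cc1)=O`. The reaction is a cycloaddition of an azide to a terminal alkyne that gives the 1,4-triazole.

Start with what the drawing offers. The substrate has a six-membered ring holding one nitrogen, and that nitrogen carries a hydrogen. Around this ring sit a methyl group, an acetyl group, a thiophene ring and a sulfur chain ending in a benzoyl group. The ring also carries the alkyne, where C9 is bonded to the ring and C5 is the terminal carbon with its hydrogen. C9 and C5 share a triple bond. The azide is a short nitrogen chain on the methylene of a fluorobenzyl group: N8 is bonded to that methylene, N6 sits in the middle with the formal plus charge, and N3 is the end atom with the formal minus charge. The bonds that form are C5-N8 and C9-N3. The product has a five-membered ring of two carbons and three nitrogens. There, C5 keeps its hydrogen, N8 keeps the fluorobenzyl group, and C9 stays on the six-membered ring.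

The forecaster had the drawings, the changing bonds, the method and what was asked, and no number. The forecaster reasoned that the ring attached to the alkyne would give no strong activation. It assumed that the remote fluorine would have almost no electronic influence. The main cost should be the bending of the azide and the alkyne. The forecaster argued that these large partners would touch each other at the transition state in the gas phase, and that this contact would take something off the cost. The forecaster reasoned that C9 next to the ring would keep N3 at a greater distance. It reasoned that the open terminal carbon C5 should let N8 come closer.

The neural network potential OrbMol v2 supplied both geometries and energies. The potential imitates ωB97M-V with def2-TZVPD. Geometries and energies both include a correction from a small network taught on similar steps at the potential's target DFT level. Barriers are counted from the isolated molecules, in gas-phase electronic energy.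

The balance of the whole step is a -75.3 kcal/mol reaction energy between the isolated, relaxed molecules of both sides. For the climb, the calculation gives a 16.4 kcal/mol barrier; the blind guess of 18.0 kcal/mol for the barrier ended up 1.6 kcal/mol too high. The path was traced from a single starting conformer.

Now the bonds at the transition state. GFN2-xTB supplied charges and Wiberg bond orders. The alkyne and the azide show a bond order of 2.48 for C5-C9 at the transition state, a bond order of 1.43 for N8-N6 and a bond order of 2.12 for N6-N3. The forming bonds show a bond order of 0.31 for C5-N8 and a bond order of 0.23 for C9-N3.

In the product the new ring has C5-N8 measuring 1.35 Å at the product end and C9-N3 at 1.36 Å in the path's last minimum.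

Then the distances in the saddle point itself. The computed structure has C5-N8 of length 2.04 Å in the transition structure; the guess of 2.12 Å for C5-N8 lay 0.08 Å too long. On the internal carbon the calculation gives C9-N3 of length 2.24 Å at the saddle point, and the guess of 2.22 Å for C9-N3 ended up 0.02 Å too short.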